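How far along its path does the saddle point of this step lie, and does that go with the other steps of its kind?

Start with the ring of atoms in which the bonds change, and read it off the reaction as drawn: `C[N-:8][N+:5]#[C:1]C(F)(F)F.C1CC1[C:7]#[CH:2]>>C[n:8]1[n:5][c:1](C(F)(F)F)[c:7](C2CC2)[cH:2]1`.

The step drawn here, read from left to right, is a 1,3-dipolar cycloaddition of a nitrile imine to an alkyne.

At the saddle point that ring has five atoms: N8, N5, C1, C7 and C2.

Take the reacting molecules one at a time. In `C[N-:8][N+:5]#[C:1]C(F)(F)F`, a methyl group sits on N8, which carries the formal negative charge. N8 is joined to N5, which carries the formal positive charge, and N5 is joined to C1 by a triple bond. C1 bears a trifluoromethyl group. The partner, `[CH:2]#[C:7]C1CC1`, is an alkyne with a triple bond between C7 and C2. C7 bears a cyclopropyl group, and C2 bears one hydrogen.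

Now join them. Two bonds form between the molecules. C1-C7 forms, linking the carbon with the trifluoromethyl group to the carbon with the cyclopropyl group. N8-C2 forms, linking the nitrogen with the methyl group to the carbon with the hydrogen. These two new bonds close the ring of the product, `Cn1cc(C2CC2)c(C(F)(F)F)n1`, a pyrazole.

No atom leaves in this step. C1 stays joined to N5, C7 stays joined to C2, and N5 stays joined to N8. The triple bonds drawn in the reactants are gone from the product, where C1-N5 and C7-C2 are ring bonds, and the pair of formal charges is gone as well.

Walk round the product to see where everything ended up. N8 bears the methyl group and has C2 as its ring neighbour. C2 keeps its hydrogen, C7 keeps the cyclopropyl group, and C1 keeps the trifluoromethyl group. N5 carries no group and links C1 back to N8. Of the reacting atoms, then, C1, C7, C2 and N8 each carry one group outside the ring, and N5 carries none. The trifluoromethyl and cyclopropyl groups stand on neighbouring ring carbons, C1 and C7.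

Counted from the complex of the two partners, the energies are electronic, at B3LYP-D3(BJ)/def2-SVP in the gas phase; how far a bond has come is measured by the share made of its change in Wiberg bond order from end to end of the path.

10.2 kcal/mol up to the saddle point, -109.2 kcal/mol from end to end of the path.

The saddle point in numbers: C1-C7 2.33 Å (bond order 0.22) and N8-C2 2.43 Å (bond order 0.19).

The 149 steps of its class, computed alike, have a median of 15% for how far the two forming bonds have come at the saddle point, and eight of ten lie between 13% and 17%; here it is 16% on the mean: this step lies at the upper edge of that span, within a point of its end.

These steps split at their median reaction energy, -107.9 kcal/mol: the more downhill half has its saddle points at a median of 14%, the other half at 16%: 2 points apart, the more downhill half the less far along, but step by step the tie is weak (a correlation of +0.44 between reaction energy and progress; under +0.50): in this class the two halves do not part clearly; this step is of the more downhill half.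

Three classes computed alike, in the order of their median reaction energies, each with that median and with the median of how far the bonds have come at its saddle points: this step's class, 149 steps: -107.9 kcal/mol, 15%; a hetero-Diels-Alder reaction of a heterodiene with an alkene, 165 steps: -29.0 kcal/mol, 35%; a cheletropic loss of carbon monoxide from a cyclic ketone to a diene, 333 steps: +28.4 kcal/mol, 58%.

A next step of this step's class has 2 points to allow for around the class's median: eight of ten or more of its steps keep within that.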